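Which bonds form and which break in the step `C1C[C:5](=[O+:9][O-:8])C1.Clc1cccc(C[SH:4])c1>>Clc1cccc(C[S:4][C:5]2([O:9][OH:8])CCC2)c1`, and what does the calculation give for it?

C5, the central carbon of the carbonyl oxide `[O-:8][O+:9]=[C:5]1CCC1`, is flanked by two methylene groups and double-bonded to O9; O9 carries a positive formal charge and is bonded to O8, which carries a negative formal charge. The ring of this molecule holds four carbon atoms. S4 of the thiol `[SH:4]Cc1cccc(Cl)c1` bears H4 and a methylene group, and that methylene group is attached to a benzene ring with a chlorine atom in the meta position. The step drawn here, read from left to right, is an addition of the S-H bond of a single thiol molecule across a carbonyl oxide, computed in the gas phase.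

The product side shows one molecule, `[OH:8][O:9][C:5]1([S:4]Cc2cccc(Cl)c2)CCC1`. C5-S4 is a new bond, and it joins the two reactants. The S4-H4 bond is gone: H4 passes from S4 to the terminal oxygen O8, and not to O9. O8-H4 is a new bond, and O8 now ends a hydroperoxy group. C5-O9 drops to a single bond. C5 carries four single bonds in the product, to S4, to O9 and to its two ring neighbours. S4 stands between C5 and the methylene carbon of the benzyl group, so the sulfur is bonded to two carbon atoms. Neither O9 nor O8 bears a formal charge in the product.

Reaction energies are differences between the separate, relaxed molecules of the two sides; all energies are electronic energies in the gas phase; both levels are run on one set of geometries, from B3LYP-D3(BJ)/def2-SVP. For this step the calculation gives a reaction energy of -51.9 kcal/mol at M06-2X/def2-TZVP and of -51.2 kcal/mol at ωB97M-V/def2-TZVP: the reaction energy shifts by +0.7 kcal/mol. In this class, with 92 steps counted, the median shift is +0.9 kcal/mol, with eight of ten between +0.7 kcal/mol and +1.2 kcal/mol; among those counted, this step lies at the lower end of that span. As to a further step of the class, the class's rule gives that step's reaction energy at ωB97M-V/def2-TZVP as the one at M06-2X/def2-TZVP plus 0.9 kcal/mol, allowing 0.3 kcal/mol, that span's farthest reach from its median; the margin tells how well the one level can stand in for the other in this class, not how accurate either is. Worked on this step, -51.9 kcal/mol plus 0.9 kcal/mol makes -51.0 kcal/mol, against -51.2 kcal/mol at ωB97M-V/def2-TZVP, 0.2 kcal/mol away, inside the margin; taken over unchanged, the value at M06-2X/def2-TZVP would lie 0.7 kcal/mol from the one at ωB97M-V/def2-TZVP.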